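The first thought on seeing the structures is of a carboxylate oxygen meeting an allylic carbon that bears bromine: `[C:5](=O)(c1c([n+](c2ccccc2[n+]1[O-])[O-])-c1ccccc1)[O-:4].[CH2:8]([Br:2])C=C>>c1c2[n+]([O-])c(c([n+](c2ccc1)[O-])-c1ccccc1)[C:5]([O:4][CH2:8]C=C)=O.[Br-:2]`. The step is an SN2 attack on an alkyl halide by a carboxylate. The new bond O4-C8 joins the allyl group to the oxygen, and C8-Br2 breaks to give bromide.

The forecaster pictured O4 attacking C8 from the back and expelling bromide. The forecaster reasoned that the ion and the neutral halide would first bind to each other, and that this attraction would count fully against the barrier. It reasoned that the charge would then have to move onto a departing bromide with nothing to stabilise it. The vinyl group next to C8 should help because its pi system would overlap with the partly vacant orbital at the nearly planar carbon of the transition state. The forecaster judged that the electron-poor ring with its two nitrogen oxide groups would spread the carboxylate charge and make a weaker nucleophile than a simple alkanoate. It concluded that the allylic help and the weakened nucleophile would roughly offset each other, and it guessed a barrier from that balance. The forecaster expected an exergonic step because an ester would form and bromide would be a very good leaving group. It expected a somewhat early to central transition state and guessed a length for each of O4-C8 and C8-Br2 there.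

A neural network potential named OrbMol v2 yielded the energies and geometries. Gas-phase free energy (low modes treated after Grimme, 298 K, 1 atm) is meant, counted from the complex of the two partners, save where noted. The computation shows a barrier of 17.3 kcal/mol. The blind guess of 15.0 kcal/mol for the barrier came out 2.3 kcal/mol too low. The path began from one starting conformer.

The geometry of the saddle point comes next, with O4-C8-Br2 at 161° in the transition state. Bond orders (Wiberg) and charges come from GFN2-xTB. The saddle point carries O4-C8 with a bond order of 0.28 in the transition structure, C8-Br2 with a bond order of 0.47 and C5-O4 with a bond order of 1.41.

For the bond to bromine, the computed structures give C8-Br2 of length 1.98 Å in the path's first minimum and C8-Br2 at 2.52 Å at the transition state. The forecast of 2.30 Å for C8-Br2 turned out 0.22 Å too short. On the oxygen side, the optimised structures have an O4-C8 distance of 1.46 Å at the product end and O4-C8 at 2.04 Å at the saddle. The guess of 2.02 Å for O4-C8 came out 0.02 Å too short. The potential stands in for ωB97M-V with def2-TZVPD.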